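Student: When this carbamate falls apart into an isocyanate and a methoxyamine, what happens to the bonds along the way, and how high is the climb?

Tutor: Let us begin at the reactant end, with the molecule still whole. It is `CN(C)C(=O)ON`, and with the reacting atoms labelled it reads `C[N:4]([C:6](=O)[O:3]N)[CH3:1]`. The nitrogen N4 carries two methyl groups, and one of them is the labelled carbon C1. N4 is also bonded to the carbonyl carbon C6. That carbon holds its carbonyl oxygen and a second oxygen, O3, which in turn carries an amino group.

Now look at the products, `C[N:4]=[C:6]=O` and `[CH3:1][O:3]N`. The methyl carbon C1 ends up on O3. In the drawn structures C1-O3 forms, C1-N4 breaks and C6-O3 breaks. The bond N4-C6 rises to a double bond, and the fragment that keeps N4 and C6 is the isocyanate. The atoms C1, N4, C6 and O3 are linked in a closed loop once the new contact is counted, and the reacting atoms form a ring of four atoms at the transition state.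

That leaves several things open. Where on the path does the transition state lie? How do the three bonds stand there? Does C6-O3 change along with C1-N4 or apart from it? And what does the whole rearrangement cost?

Two conventions are needed for the answers. For the energies, the level is B3LYP-D3(BJ)/def2-SVP in the gas phase and the energies are given in electronic energy, unless something else is named; a barrier is counted from the minimum at the reactant end of the path. For the bonds, bond orders are Wiberg bond orders in the IAO basis.

As to the position of the saddle point, the transition state lies at 37% of the stretch of the path in which the bonds change. The thing to look at there is the methyl carbon between its two partners, N4 and O3, and the link from O3 to the carbonyl carbon. In the computed structure, 37% into the stretch of the path in which the bonds change, the electronic energy at B3LYP-D3(BJ)/def2-SVP in the gas phase stands at 87.3 kcal/mol above the minimum at the reactant end of the path; C1-O3 is 1.97 Å long (bond order 0.40), C1-N4 is 2.20 Å long (0.38), C6-O3 is 1.50 Å long (0.72).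

Those values belong to a single point, and your question on the sequence concerns the whole path. For the pair that breaks, along the path C6-O3 lags behind C1-N4.

Next, walk on toward the product end and watch two things: the distance from C1 to each of its partners, and the hold that C6 still has on O3. Further on, 76% into the stretch of the path in which the bonds change, the electronic energy at B3LYP-D3(BJ)/def2-SVP in the gas phase stands at 49.1 kcal/mol above the minimum at the reactant end of the path; C1-O3 is 1.46 Å long (bond order 0.91), C1-N4 is 2.49 Å long (0.02), C6-O3 is 1.81 Å long (0.34).

What remains is the cost. The top of the path corresponds to a barrier of 87.3 kcal/mol in electronic energy above the minimum at the reactant end of the path at B3LYP-D3(BJ)/def2-SVP in the gas phase. A second energy evaluation on the same geometries yields a barrier of 90.1 kcal/mol in electronic energy above the minimum at the reactant end of the path at ωB97M-V/def2-TZVP//B3LYP-D3(BJ)/def2-SVP in the gas phase.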